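Which groups sit on or next to the reacting atoms? The step as drawn is `CS[C:9](=[S:8])[O:7][CH2:2][C@@H:4](C)C(=O)N(C)C>>CS[C:9]([SH:8])=[O:7].CN(C)C(=O)[C:4](C)=[CH2:2]`.

The step drawn here, read from left to right, is a Chugaev elimination.

What does the reactant carry at those atoms? C9 bears a methylthio group, the thione sulfur S8 and the oxygen O7. O7 is bonded to the methylene carbon C2, and C2 is joined to C4. C4 is a stereocentre: it bears H4, a methyl group and the carbonyl carbon of a dimethylamide group.

What stands on the product side? One molecule is `CS[C:9](=[O:7])[SH:8]`, in which C9 carries the methylthio group, the carbonyl oxygen O7 and the thiol group S8-H4. The other is `[CH2:2]=[C:4](C)C(=O)N(C)C`, an alkene with the methylene end C2 on one side and, on C4, the methyl group and the dimethylamide group.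

Which bonds are new, and which are gone? H4 passes from C4 to S8: H4-S8 is new and H4-C4 is gone. C2-O7 breaks. C4-C2 rises to a double bond, O7-C9 rises to a double bond, and C9-S8 drops to a single bond. At the transition state the reacting atoms form a ring of six atoms.

The energies are electronic, in the gas phase; by reaction energy is meant the difference between the separate, relaxed molecules of the two sides; one set of geometries, optimised at B3LYP-D3(BJ)/def2-SVP, serves both levels. This step's reaction energy reads 14.7 kcal/mol at B3LYP-D3(BJ)/def2-SVP and 12.5 kcal/mol at ωB97M-V/def2-TZVP: the reaction energy shifts by -2.2 kcal/mol. Within the class, over 224 counted steps, the shift has its median at -2.2 kcal/mol; -3.4 kcal/mol to -0.6 kcal/mol holds eight of ten; this step, one of those counted, lies inside that span. As to a further step of the class, the class's rule gives that step's reaction energy at ωB97M-V/def2-TZVP as the one at B3LYP-D3(BJ)/def2-SVP less 2.2 kcal/mol, usually to within 1.6 kcal/mol, as far as that span reaches from the median; such a margin covers the move from one level to the other and says nothing of the error left at the second; a margin of more than half the median (1.6 kcal/mol on 2.2 kcal/mol) leaves the sign of the shift settled in eight cases of ten and its size open between -3.4 kcal/mol and -0.6 kcal/mol: what carries over is which way, not how far. Worked on this step, 14.7 kcal/mol less 2.2 kcal/mol makes 12.5 kcal/mol: the value at ωB97M-V/def2-TZVP, to the tenth; the rule aside, 2.2 kcal/mol separates the value at B3LYP-D3(BJ)/def2-SVP from the value at ωB97M-V/def2-TZVP.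

How often such an estimate holds was counted on some computed cases of the class; for further cases it may hold less often.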